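Reading the labels of `CC[C:7]#[N+:2][O-:4].CN(C)C(=O)[C:5]#[N:1]>>CC[c:7]1[n:2][o:4][c:5](C(=O)N(C)C)[n:1]1`, the bonds to be made are C7-N1 and O4-C5, and none is to be broken.

The step drawn here, read from left to right, is a 1,3-dipolar cycloaddition of a nitrile oxide to a cyano group.

What does each molecule bring to these bonds? The nitrile oxide `CC[C:7]#[N+:2][O-:4]` offers a chain of three atoms: C7 is triple-bonded to N2, which carries a formal positive charge, and N2 is single-bonded to O4, which carries a formal negative charge. An ethyl group stands on C7. The other molecule, `CN(C)C(=O)[C:5]#[N:1]`, offers its cyano group, with C5 triple-bonded to N1. C5 is attached to the carbonyl carbon of a dimethylamide group.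

What does the product look like? `CC[c:7]1[n:2][o:4][c:5](C(=O)N(C)C)[n:1]1` is a neutral ring of five atoms, in the sequence C7, N2, O4, C5, N1, and it has no formal charges. C7-N2 and N1-C5, each drawn as a triple bond on the left, are ring bonds on the right.

Every structure stays as optimised in the gas phase; a solvent model changes the energy alone; as its zero a barrier has the separated molecules; the level is B3LYP-D3(BJ)/def2-SVP throughout, and the kind of energy is electronic. This step has a barrier of 7.5 kcal/mol in the gas phase and one of 9.4 kcal/mol in a conductor-like polarizable continuum model of toluene; that makes a shift of +1.9 kcal/mol. Looking at all 67 counted steps of this class, the median shift of the barrier is +2.0 kcal/mol; eight of ten lie between +1.4 kcal/mol and +2.7 kcal/mol; this step is not one of the counted; it lies within that span. With a further step of the class in view, to get the barrier in the conductor-like model of toluene, add 2.0 kcal/mol to the one in the gas phase, plus or minus 0.7 kcal/mol, the span's greatest distance from the median; that margin is on the change of medium alone. Carried out on this step, the rule gives 7.5 kcal/mol plus 2.0 kcal/mol, that is 9.5 kcal/mol; the barrier computed in the conductor-like model of toluene is 9.4 kcal/mol, and that leaves 0.1 kcal/mol, inside the margin; without the 2.0 kcal/mol of the rule the gap is 1.9 kcal/mol.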